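In `[CH:9]#[N+:3][NH-:8].COC(=O)[CH:6]=[CH2:1]>>COC(=O)[C@H:6]1[CH:9]=[N:3][NH:8][CH2:1]1`, the one group other than hydrogen on any reacting atom is the methyl ester group, bonded to C6. The step drawn here, read from left to right, is a 1,3-dipolar cycloaddition of a nitrile imine to an alkene.

The nitrile imine, `[CH:9]#[N+:3][NH-:8]`, is a chain of three heavy atoms, C9, N3 and N8. C9 bears one hydrogen and is drawn with a triple bond to N3. N3 bears no hydrogen and carries a positive formal charge. N8 is joined to N3 by a single bond, bears one hydrogen and carries a negative formal charge, and the two charges cancel over the molecule. The alkene, `COC(=O)[CH:6]=[CH2:1]`, has a carbon-carbon double bond between C6 and C1. C6 bears one hydrogen and the ester group, whose carbonyl carbon stands directly next to it. C1 is a methylene end with two hydrogens. No bond inside the ester group is among those that change.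

Two bonds form between the molecules: C9-C6 links the carbon end of the nitrile imine to the ester-bearing carbon, and N8-C1 links its nitrogen end to the methylene end. C9-N3 drops to a double bond. C6-C1 drops to a single bond. At the saddle point the reacting atoms C9, N3, N8, C1 and C6 form a ring of five atoms, and the ester's carbonyl group there is s-cis to the reacting C6-C1 double bond.

The product, `COC(=O)[C@H:6]1[CH:9]=[N:3][NH:8][CH2:1]1`, holds a new five-membered ring, closed by the two new bonds. No atom in it carries a formal charge; N3 bears no hydrogen, C9 and N8 each bear one, C1 bears two, and C6 is a stereocentre with one hydrogen and the ester group.

On geometries from B3LYP-D3(BJ)/def2-SVP throughout: electronic energies in the gas phase, with barriers from the complex of the two partners. Counted from the separated molecules this step's barrier at B3LYP-D3(BJ)/def2-SVP is 0.5 kcal/mol: the two first bind to a complex 8.9 kcal/mol below them, and it is from that complex that the climb to the saddle point starts; so the barriers here count from it. One caution: in a basis of this size each partner borrows the other's basis functions once the two are close, which lowers the complex and the transition state by a few kcal/mol against the separated molecules (basis-set superposition). Between B3LYP-D3(BJ)/def2-SVP and B3LYP-D3(BJ)/def2-TZVP this step's barrier moves by -0.3 kcal/mol: from 9.4 kcal/mol to 9.1 kcal/mol. The class's own record, 285 steps computed alike: a median move of +0.7 kcal/mol, eight of ten from +0.1 kcal/mol to +1.5 kcal/mol: this step lies under the lower end of that span. In eight of ten or more of these steps the class's median, added to the barrier at B3LYP-D3(BJ)/def2-SVP, gave the barrier at B3LYP-D3(BJ)/def2-TZVP to within 0.8 kcal/mol: on a next step of the class computed alike allow for that much. On this step itself 9.4 kcal/mol with the median added gives 10.1 kcal/mol, 1.0 kcal/mol from the 9.1 kcal/mol at B3LYP-D3(BJ)/def2-TZVP: outside that allowance; with nothing added the two barriers lie 0.3 kcal/mol apart; this step is itself among the 285 steps counted.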